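In `C1CC1[N+:8](=[CH2:2])[O-:1].C/[CH:4]=[N:6]/C>>C[C@H:4]1[O:1][N:8](C2CC2)[CH2:2][N:6]1C`, a cyclopropyl group sits on N8, a methyl group on C4 and a methyl group on N6. The step drawn here, read from left to right, is a 1,3-dipolar cycloaddition of a nitrone to an imine.

What is each molecule? `[CH2:2]=[N+:8]([O-:1])C1CC1` is the nitrone: N8 bears a formal positive charge and a double bond to the methylene carbon C2, and O1 bears a formal negative charge on its single bond to N8. `C/[CH:4]=[N:6]/C` is the imine, with a double bond between C4 and N6; C4 also carries one hydrogen.

Which bonds change? C2-N6 forms, joining the methylene end of the nitrone to the imine nitrogen. O1-C4 forms, joining the nitrone oxygen to the imine carbon. C2-N8 drops to a single bond, and N6-C4 drops to a single bond.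

What comes out? `C[C@H:4]1[O:1][N:8](C2CC2)[CH2:2][N:6]1C` is a five-membered ring of O1, C4, N6, C2 and N8, with no formal charge on any atom. C4 is a stereocentre there, with the configuration as drawn.

What shape has the saddle point? It is endo, and its reacting atoms form a ring of five atoms.

Every barrier here is an electronic energy at B3LYP-D3(BJ)/def2-SVP; a solvent model enters by single points alone, on the geometries optimised in the gas phase; each barrier stands above the separated molecules. This step's barrier stands at 15.5 kcal/mol in the gas phase and at 16.7 kcal/mol in a conductor-like polarizable continuum model of toluene: the change of medium shifts the barrier by +1.2 kcal/mol. Taking the 63 counted steps of the class together, eight of ten shifts lie from +1.2 kcal/mol to +2.5 kcal/mol, around a median of +1.9 kcal/mol; this step is one of the counted; it lies at the lower edge of that span. As for a further step of this class, the barrier in the conductor-like model of toluene is estimated as the one in the gas phase plus 1.9 kcal/mol, plus or minus 0.7 kcal/mol (so far does the span reach from its median); what the margin covers is the shift's spread among the counted steps, not a model's error. Taking this step as the case, 15.5 kcal/mol plus 1.9 kcal/mol is 17.4 kcal/mol, while the conductor-like model of toluene gives 16.7 kcal/mol, so that 0.7 kcal/mol lies between the two, inside the margin; without the 1.9 kcal/mol of the rule the gap is 1.2 kcal/mol.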